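`COC(OC)[CH2:6][C:5]Cl`

What does exchanging the dimethoxymethyl group on C6 for a benzyl group do to the shift of H6 from C6 to C5? The answer starts from the structures as drawn. The dimethoxymethyl member is `COC(OC)[CH2:6][C:5]Cl>>COC(OC)/[CH:6]=[CH:5]\Cl` and the benzyl member is `Cl[C:5][CH2:6]Cc1ccccc1>>Cl/[CH:5]=[CH:6]\Cc1ccccc1`. In each, C5 carries the chlorine atom and is joined to C6, and C6 carries H6 and the varied group. The varied group stands directly on C6, an atom that gives up a bond in this step, and next to C5, an atom that gains one. H6-C6 breaks and H6-C5 forms in the same step, and C6-C5 rises to a double bond. The atoms of the varied group itself gain or lose no bond as drawn.

Four questions stay open. How high is the barrier in each member? How do the two bonds to H6 stand at the transition state, with the group on the atom that H6 leaves? What charge sits on C6? Where does the step end?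

Here the level is ωB97M-V/def2-TZVP//B3LYP-D3(BJ)/def2-SVP in the gas phase, energies are told in electronic energy and a barrier is measured from the reactant at its lowest located minimum, save where something else is named. For the exchange of the group on C6, from the dimethoxymethyl member to the benzyl member the barrier in electronic energy above the reactant at its lowest located minimum at ωB97M-V/def2-TZVP//B3LYP-D3(BJ)/def2-SVP in the gas phase goes down by 2.9 kcal/mol, from 11.5 kcal/mol to 8.6 kcal/mol.

Now the transition state of each member. The bond orders are of Wiberg's kind, in the IAO basis and the charges are IAO charges, at B3LYP-D3(BJ)/def2-SVP. Along the path, the transition state is central in both members. The varied group stands on C6. The bond to ask about next is H6-C6, and then H6-C5. The calculation finds that H6-C5 at the transition state of the dimethoxymethyl member, 1.33 Å, and H6-C6, 1.30 Å, are about the same. H6-C6 at the transition state of the benzyl member, 1.28 Å, is shorter than H6-C5, 1.36 Å. Beside these distances stand the charges on the reacting atoms. The two members are about the same in the H6-C5 distance, the H6-C6 distance, the charge on H6 and the charge on C5, all at the transition state. What of C6, the atom that bears the varied group? The optimised structures show C6 with a charge of -0.15 e at the transition state of the dimethoxymethyl member and C6 with a charge of -0.13 e at the transition state of the benzyl member.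

The step ends in the drawn product, with the former H6 on C5 beside the chlorine atom and C6-C5 as a double bond. The reaction energy in electronic energy between the reactant and the product, each at its lowest located minimum at ωB97M-V/def2-TZVP//B3LYP-D3(BJ)/def2-SVP in the gas phase for the benzyl member, -58.8 kcal/mol, is lower than that for the dimethoxymethyl member, -57.4 kcal/mol. Finally, for the method behind the geometries, the barrier in electronic energy above the reactant at its lowest located minimum at B3LYP-D3(BJ)/def2-SVP in the gas phase for the dimethoxymethyl member, 11.8 kcal/mol, is higher than that for the benzyl member, 8.6 kcal/mol.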